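At first sight of the two structures the forecaster reasoned that the chain of three nitrogens was a dipole with an anionic end and an imine-type end. The step as drawn is `CC(C)[N-:3]/[N+:8](C)=[N:4]/C.C[C:7]#[CH:2]>>CC(C)[N:3]1[N:8](C)[N:4](C)[C:7](C)=[CH:2]1`. As drawn, from left to right, this step is a 1,3-dipolar cycloaddition of an azimine to an alkyne. Partner A is `C/[N:4]=[N+:8](\C)[N-:3]C(C)C`, which bears N3, N4 and N8, and partner B is `[CH:2]#[C:7]C`, which bears C2 and C7.

What can be read off the drawing? N3 carries the isopropyl group, N8 and N4 each carry a methyl group, C7 carries a methyl group and C2 carries a hydrogen. Two bonds form, N4-C7 and N3-C2, so the five-membered ring of the product closes.

How long should the two new bonds be at the saddle point? The forecaster reasoned that N3 would be strongly nucleophilic. It reasoned that N3 would have the largest coefficient in the occupied frontier orbital. The forecaster also reasoned that C2 would carry the larger coefficient of the empty orbital of the alkyne. N4 was thought to be the weaker partner, with its bond to C7 completed later. N3-C2 was therefore expected to be the shorter of the two bonds at the saddle point.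

How high should the barrier be? The forecaster reasoned that the azimine would be a reactive dipole. It argued that partner B would be electronically unactivated and would have to bend. The forecaster concluded that these opposing effects would set the height of the barrier above the complex.

Where should the saddle point lie along the path? The forecaster pictured two bonds still long and an alkyne only partly bent. It concluded that the transition state would sit midway, in a central position.

What does the calculation find at the saddle point? The path runs in one stage, and the optimised structure has a single imaginary frequency of 437i cm-1. In this motion of the atoms, N4-C7 makes up 50% of the stretching of the two forming bonds in the imaginary mode, and N3-C2 makes up 50% of the stretching of the two forming bonds in the imaginary mode.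

How long are the two forming bonds at that point? The geometry has an N4-C7 distance of 2.16 Å at the transition state. The forecast of 2.32 Å for N4-C7 came out 0.16 Å too long. At the terminal carbon the geometry has an N3-C2 distance of 2.14 Å. The forecast of 2.15 Å for N3-C2 came out 0.01 Å too long, which counts as a hit. N4-C7 at the transition state, 2.16 Å, and N3-C2, 2.14 Å, are about the same. The ring of the product closes with an N4-C7 distance of 1.41 Å at the product end of the path and an N3-C2 distance of 1.45 Å.

How far have the bonds come at the saddle point? Here by bond order is meant the Wiberg bond order in the IAO basis, by charge the IAO charge, at B3LYP-D3(BJ)/def2-SVP. The two new contacts stand at a bond order of 0.35 for N4-C7 at the transition state and a bond order of 0.36 for N3-C2. Inside the two partners the structure retains a bond order of 1.27 for N4-N8, a bond order of 1.30 for N8-N3 and a bond order of 2.45 for C7-C2. N4-C7 has made 32% of its change in bond order, and N3-C2 has made 36% of its change in bond order. The two forming bonds have made 34% of their change in bond order on average, with a synchronicity of 0.94 at the transition state. The blind forecast that the transition state would be central does not hold: the saddle point is early.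

What happens to the charge on the way to this point? The terminal nitrogen N3 carries -0.31 e on N3 at the reactant end of the path and -0.25 e on N3 at the transition state. At the other end of the dipole, N4 carries -0.35 e on N4 at the reactant end of the path and -0.26 e on N4 at the transition state. Between the two molecules, partner A has given up 0.05 e of charge at the transition state, and partner B has taken up 0.05 e of charge at the transition state.

What does the step cost, and what does it return? For the energies, the level is ωB97M-V/def2-TZVP//B3LYP-D3(BJ)/def2-SVP in the gas phase, the energies are given in electronic energy and a barrier is counted from the complex of the two partners, unless something else is named. Across the whole step the calculation gives a reaction energy of -43.4 kcal/mol between the minima at the two ends of the path, in electronic energy at ωB97M-V/def2-TZVP//B3LYP-D3(BJ)/def2-SVP in the gas phase.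

The climb can be taken apart into its shares. Bending the dipole into shape takes 17.0 kcal/mol of electronic energy to distort partner A into its transition-state shape at B3LYP-D3(BJ)/def2-SVP in the gas phase.

Bending the alkyne takes 12.5 kcal/mol of electronic energy to distort partner B into its transition-state shape at B3LYP-D3(BJ)/def2-SVP in the gas phase.

Against these two costs stands an electronic interaction energy of -15.0 kcal/mol between the two distorted partners at the transition state at B3LYP-D3(BJ)/def2-SVP in the gas phase. The 17.0 kcal/mol of electronic energy to distort partner A, the 12.5 kcal/mol of electronic energy to distort partner B and the electronic interaction energy of -15.0 kcal/mol between them add up to the barrier of 14.5 kcal/mol in electronic energy above the separated molecules at B3LYP-D3(BJ)/def2-SVP in the gas phase.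

The climb from the complex comes out as a barrier of 23.6 kcal/mol above the complex of the two partners, in electronic energy at ωB97M-V/def2-TZVP//B3LYP-D3(BJ)/def2-SVP in the gas phase. The blind forecast of 19.0 kcal/mol for the barrier in electronic energy above the complex of the two partners at ωB97M-V/def2-TZVP//B3LYP-D3(BJ)/def2-SVP in the gas phase came out 4.6 kcal/mol too low.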